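Bonds to make and break, read straight off `O=[S:6]1(=O)[CH2:1][C:9](F)=[C:8](Cl)[CH2:7]1>>O=[S:6]=O.F[C:9](=[CH2:1])[C:8](Cl)=[CH2:7]`: C1-S6 and C7-S6 break, C1-C9 and C8-C7 each rise to a double bond, and C9-C8 drops to a single bond. No new connection between atoms appears anywhere: every bond that ends up double was already a bond in the ring.

Now the start, `O=[S:6]1(=O)[CH2:1][C:9](F)=[C:8](Cl)[CH2:7]1`, atom by atom. It is a five-membered ring: S6, C1, C9, C8, C7, and back to S6. S6 carries two doubly bonded oxygens and is bonded to two methylene carbons, C1 and C7. The ring's double bond is C9-C8 as drawn, with fluorine on C9 and chlorine on C8. So the two halves of the ring differ: C1 is attached to the fluorine-bearing carbon, C7 to the chlorine-bearing one.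

What leaves? S6 with both its oxygens, as `O=[S:6]=O`. What stays is the open chain of carbons C1, C9, C8, C7, the diene `[CH2:1]=[C:9](F)[C:8](=[CH2:7])Cl`, with the two halogens still on C9 and C8. Along that chain, C9-C8 in the middle is drawn single, and C1-C9 and C8-C7 at the ends are drawn double. No ring remains on the product side. Counting electron pairs: the two bonds to S6 and the second pair of the ring's double bond are the three pairs to redistribute. One pair ends up on S6 as a lone pair, and the other two become the second bonds of C1-C9 and C8-C7.

How high is the barrier for this change?

Energies are electronic, at B3LYP-D3(BJ)/def2-SVP; the barrier is counted from the minimum at the reactant end of the path; each number in a solvent rests on single points at the gas-phase geometries and is set against the gas phase; 0.5 kcal/mol or less counts as about the same. For this loss of S6 from the ring, the calculation finds a barrier of 19.5 kcal/mol in the gas phase. In acetonitrile the conductor-like model raises the barrier by 0.5 kcal/mol and SMD raises it by 0.6 kcal/mol: the first counts as about the same as in the gas phase. In toluene the conductor-like model raises the barrier by 0.4 kcal/mol and SMD raises it by 0.4 kcal/mol: both count as about the same as in the gas phase. C1 and C7 are the two carbons whose bonds to S6 are lost in this step. Between the two solvents in the conductor-like model the barrier differs by 0.1 kcal/mol, which counts as about the same. The charges are IAO charges. The labelled atoms are S6 and the carbons C1, C9, C8 and C7 of the ring as drawn: C1-S6 and C7-S6 break at them, C1-C9 and C8-C7 rise to double bonds, and C9-C8 drops to a single bond. Signs aside, the labelled atoms bear 0.60 e less charge at the transition state than at the reactant end of the path. Take 100 steps computed alike whose labelled atoms bear over 0.10 e less charge, signs aside, at the transition state: acetonitrile in the conductor-like model lowers the barrier in 31 of them, leaves it about the same in 37 and raises it in 32; this step is among the 37 with about the same barrier; in SMD acetonitrile raises this step's barrier. On the same geometries the more reliable ωB97M-V/def2-TZVP gives this step a gas-phase barrier of 34.0 kcal/mol.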